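In `CC(C)(c1ccncc1)[C:6]#[CH:1].C[S:4][OH:9]>>CC(C)(c1ccncc1)[C:6](=[CH2:1])[S@@:4](C)=[O:9]`, two bonds have to be made, C1-H9 and C6-S4, and one has to be broken, O9-H9. The step drawn here, read from left to right, is a syn addition of a sulfenic acid to an alkyne over five centres, giving the vinyl sulfoxide.

The left side holds two molecules. The alkyne `[CH:1]#[C:6]C(C)(C)c1ccncc1` has C1 as its terminal carbon, which carries one hydrogen, and C6 as its internal carbon. The substituent at C6 is a quaternary carbon bearing two methyl groups and a pyridine ring, attached through the ring carbon opposite the ring nitrogen. The second molecule is the sulfenic acid `C[S:4][OH:9]`, in which a methyl group stands on S4 and H9 stands on O9.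

The right side holds one molecule, `[CH2:1]=[C:6]([S@@:4](C)=[O:9])C(C)(C)c1ccncc1`. The former H9 is now bonded to C1, which has become a methylene end with two hydrogens. S4 is now bonded to C6, the carbon that carries the quaternary substituent. The triple bond of the alkyne, C1-C6, is drawn as a double bond in this product. The sulfur-oxygen bond, drawn single in the acid, is drawn double here, and O9 carries no hydrogen. S4 is drawn as a stereocentre with one defined configuration.

Everything here is at B3LYP-D3(BJ)/def2-SVP in the gas phase, the geometries and harmonic frequencies too; a reaction energy here is the product side's energy less the reactant side's, taken between the separate, relaxed molecules of the two sides; in this class two molecules become one; 298.15 K, every species an ideal gas at 1 atm. A correction of +16.6 kcal/mol leads from this step's reaction energy of -27.2 kcal/mol in electronic energy to -10.6 kcal/mol in free energy. Two molecules end as one, so free motion has turned into vibration: the entropy term alone comes to +14.4 kcal/mol; the rest of the correction, +2.2 kcal/mol, is zero-point energy and thermal enthalpy. Taking every class together, over 22,021 computed steps in which two molecules become one, none larger than 28 non-hydrogen atoms, the corrections have their median at +18.1 kcal/mol; +16.1 kcal/mol to +19.7 kcal/mol holds four in five; for a similar step of a class not counted here: add 18.1 kcal/mol to its electronic reaction energy; margin 2.0 kcal/mol. That count is mostly of cycloadditions, though, and a whole class of any kind can lie outside its margin, often at about 15 kcal/mol. For the 289 steps counted in this class alone the correction has a median of +15.2 kcal/mol and spans +14.0 kcal/mol to +16.5 kcal/mol in four cases of five; this step's own correction lies over that range. The finer rule puts the reaction energy in free energy of a further step of the class at its electronic reaction energy plus 15.2 kcal/mol, margin 1.3 kcal/mol, that range's farthest reach from its median; what the margin covers is the correction's spread, not the error of a reaction energy. Here the rule by the count of molecules yields -9.1 kcal/mol and the calculation -10.6 kcal/mol: a gap of 1.5 kcal/mol, inside that rule's margin of 2.0 kcal/mol. By the class's rule the estimate is -27.2 kcal/mol plus 15.2 kcal/mol, or -12.0 kcal/mol: a gap of 1.4 kcal/mol to the computed -10.6 kcal/mol, outside that rule's margin of 1.3 kcal/mol; on this step the class's rule is the closer of the two.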